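`C[CH2:9][OH:5].C[C:8](CC1CCC1)=[O:6]`

On its carbon C9 the alcohol `C[CH2:9][OH:5]` bears a methyl group, the hydrogen H9 and the oxygen O5, and O5 bears the hydrogen H5. The ketone `C[C:8](CC1CCC1)=[O:6]` has its carbonyl group at C8 and O6, and C8 bears a methyl group and a cyclobutylmethyl group. The reaction as drawn is `C[CH2:9][OH:5].C[C:8](CC1CCC1)=[O:6]>>C[CH:9]=[O:5].C[C@H:8](CC1CCC1)[OH:6]`. As drawn, from left to right, this step is an uncatalysed transfer of two hydrogens from an alcohol to a carbonyl group. H9-C9 and O5-H5 break while H9-C8 and H5-O6 form, so H9 passes from C9 to C8 and H5 passes from O5 to O6. C9-O5 rises to a double bond and C8-O6 drops to a single bond.

The forecaster reasoned that the barrier would be high, since no metal or acid would polarize the carbonyl group and neutral molecules would have to exchange H9. Trading a ketone and a primary alcohol for an aldehyde and a secondary alcohol should be close to thermoneutral, so the transition state should sit near the middle of the path. The forecaster pictured H5 moving to O6 first and H9 following only then, and it expected a path in two stages. The forecaster expected H9-C9 to change before H9-C8, since the bond to C9 should lengthen well before a bond to C8 would be established.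

What follows is electronic energy at B3LYP-D3(BJ)/def2-SVP in the gas phase, with each barrier counted from the complex of the two partners, wherever nothing else is named. The bond orders are of Wiberg's kind, in the IAO basis. For the distances around H9 and H5, once 2% of the stretch of the path in which the bonds change lies behind, the electronic energy at B3LYP-D3(BJ)/def2-SVP in the gas phase has come to 13.5 kcal/mol above the complex of the two partners; H9-C8 measures 1.89 Å (bond order 0.05), H5-O6 measures 1.60 Å (0.12), H9-C9 measures 1.11 Å (0.89), O5-H5 measures 0.98 Å (0.76). Where does the transition state lie? The transition state comes at 46% of the stretch of the path in which the bonds change. The blind forecast that the transition state would be central holds: judged by how far the bond changes have come at the transition state, 51% on average (under 40% early, over 60% late), the transition state is central; the per cent of the stretch says where it lies on the way, which is another measure. The calculation gives the saddle point a 37.6 kcal/mol barrier at ωB97M-V/def2-TZVP//B3LYP-D3(BJ)/def2-SVP in the gas phase, in electronic energy, above the complex of the two partners and a 33.2 kcal/mol barrier at B3LYP-D3(BJ)/def2-SVP in the gas phase, in electronic energy, above the complex of the two partners. The blind forecast of 42.0 kcal/mol for the barrier in electronic energy above the complex of the two partners at B3LYP-D3(BJ)/def2-SVP in the gas phase turned out 8.8 kcal/mol too high.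

Do the bonds at H9 change together or one after the other? H9-C9 has made half of its change by 46% of the stretch of the path in which the bonds change, and H9-C8 has made half of its change by 47% of that stretch. The blind forecast that H9-C9 would change before H9-C8 along the path stays open: the calculation does not settle it. And the bonds at H5? O5-H5 has made half of its change by 45% of the stretch of the path in which the bonds change, and H5-O6 has made half of its change by 45% of that stretch. At the saddle point itself, H9-C9 and H9-C8 are about equally far along at the transition state, and H5-O6 and O5-H5 are about equally far along at the transition state. The blind forecast that the path would run in two stages does not hold: the path runs in one stage.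

Beyond the saddle point, at H9 and H5, once 76% of the stretch of the path in which the bonds change lies behind, the electronic energy at B3LYP-D3(BJ)/def2-SVP in the gas phase has come to 21.7 kcal/mol above the complex of the two partners; H9-C8 measures 1.12 Å (bond order 0.81), H5-O6 measures 0.98 Å (0.74), H9-C9 measures 1.67 Å (0.12), O5-H5 measures 1.56 Å (0.13). At 76% of that stretch the path is not yet at its end: the energy there lies 17.5 kcal/mol above the minimum at the product end of the path. The computed step carries a reaction energy of 4.2 kcal/mol at B3LYP-D3(BJ)/def2-SVP in the gas phase, in electronic energy, between the minima at the two ends of the path. At this level and between these minima, the step is more uphill than the forecaster's guess of close to thermoneutral.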